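In `Cl[C:9]#[N+:5][N-:3]c1ccccc1` a chlorine atom sits on C9 and a phenyl group on N3, with C9 joined to N5 by a triple bond, a formal positive charge on N5 and a formal negative charge on N3. In `c1ccc([C:7]#[CH:4])nc1` a pyridine ring sits on C7, attached through the ring carbon next to the ring nitrogen, and a hydrogen atom sits on C4, the other end of the triple bond. The product side holds one molecule, `Cl[c:9]1[n:5][n:3](-c2ccccc2)[c:7](-c2ccccn2)[cH:4]1`, which carries no formal charge. The step drawn here, read from left to right, is a 1,3-dipolar cycloaddition of a nitrile imine to an alkyne.

Two bonds form, and each links one molecule to the other: C9-C4 joins the chlorine-bearing carbon to the hydrogen-bearing end of the alkyne, and N3-C7 joins the phenyl-bearing nitrogen to the pyridine-bearing carbon. The alkyne has two different ends, and the drawing takes one orientation of them. No atom leaves in this step, and no bond between two atoms is broken outright. Neither C9-N5 nor C4-C7 is triple on the product side; each of these atom pairs stands there as a bond of the new ring. That ring has five atoms, three carbons and two nitrogens. In it the phenyl group and the pyridine ring stand on adjacent ring atoms, while C4, the one ring carbon with a hydrogen, lies between C7 and C9.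

A reaction energy is the difference between the separate, relaxed molecules of the two sides; all energies are electronic energies in the gas phase; the geometries come from B3LYP-D3(BJ)/def2-SVP and stay the same at both levels. This step's reaction energy is -104.0 kcal/mol at B3LYP/def2-SVP and -113.5 kcal/mol at B3LYP-D3(BJ)/def2-SVP: a shift of -9.5 kcal/mol. Among the 384 steps counted for this class, shifts run from -9.7 kcal/mol to -5.3 kcal/mol in eight cases of ten, with a median of -7.7 kcal/mol; among those counted, this step lies inside that span. Given a further step of the class, the estimate of the reaction energy at B3LYP-D3(BJ)/def2-SVP is the value at B3LYP/def2-SVP less 7.7 kcal/mol, allowing 2.4 kcal/mol, as far as that span reaches from the median; the margin tells how well the one level can stand in for the other in this class, not how accurate either is. Worked on this step, -104.0 kcal/mol less 7.7 kcal/mol makes -111.7 kcal/mol; the calculation at B3LYP-D3(BJ)/def2-SVP has -113.5 kcal/mol, 1.8 kcal/mol away, inside the margin.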